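The bonds to be made and broken are read from `C=CC[N:4]=[N+:8]=[N-:6].C[C:2]([N+](=O)[O-])=[CH2:7]>>C=CC[N:4]1[N:8]=[N:6][CH2:7][C@@:2]1(C)[N+](=O)[O-]`: N4-C2 and N6-C7 are new on the product side, and no bond is drawn as breaking.

As drawn, from left to right, this step is a 1,3-dipolar cycloaddition of an azide to an alkene.

On the left stands `C=CC[N:4]=[N+:8]=[N-:6]`, an allyl azide: the chain N4, N8, N6 is drawn with a positive formal charge on N8 and a negative one on N6, and N4 carries the allyl group. Its partner is `[CH2:7]=[C:2](C)[N+](=O)[O-]`, in which a double bond joins C2 and C7. C2 bears a methyl group and a nitro group, and C7 is a terminal methylene with two hydrogens. On the right stands one molecule, `C=CC[N:4]1[N:8]=[N:6][CH2:7][C@@:2]1(C)[N+](=O)[O-]`, with a five-membered ring of N4, N8, N6, C7 and C2. N4-N8 drops to a single bond, and C2-C7 drops to a single bond. The formal charges of N8 and N6 are gone from the drawing, and a double bond joins these two ring nitrogens. N4 now has three neighbours: N8, C2 and the allyl carbon. C2 bears N4, C7, the methyl group and the nitro group, and it is drawn as a stereocentre with one defined configuration.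

The two levels differ in how the energy is computed, not in the structures: the geometries are those of B3LYP-D3(BJ)/def2-SVP; each reaction energy is taken between the separate, relaxed molecules of the two sides; electronic energies in the gas phase are used throughout. For this step the calculation gives a reaction energy of -30.1 kcal/mol at B3LYP-D3(BJ)/def2-SVP and of -32.8 kcal/mol at ωB97M-V/def2-TZVP; the shift is -2.7 kcal/mol. Within the class, over 636 counted steps, shifts run from -3.9 kcal/mol to -1.6 kcal/mol in eight cases of ten, with a median of -2.8 kcal/mol; this step is among those counted and lies inside that span. With a further step of this class in hand, the reaction energy at ωB97M-V/def2-TZVP is estimated as the one at B3LYP-D3(BJ)/def2-SVP less 2.8 kcal/mol, allowing 1.2 kcal/mol (how far that span reaches from its median); it is the shift's spread that the margin measures: how near either level comes to the true value is another matter. For this step the rule yields -30.1 kcal/mol less 2.8 kcal/mol, that is -32.9 kcal/mol; at ωB97M-V/def2-TZVP the calculation gives -32.8 kcal/mol, 0.1 kcal/mol away, inside the margin.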